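`C[C:6](C)=[CH2:3].C=C[NH:8][CH3:2]`

Two methyl groups sit on C6 and a vinyl group sits on N8 in the step as drawn: `C[C:6](C)=[CH2:3].C=C[NH:8][CH3:2]>>C=C[N:8]=[CH2:2].C[CH:6](C)[CH3:3]`. The steps classed with this one are steps that start from two molecules, taken from a public data set and computed anew; they share one pattern of bonds with it: two carbon-hydrogen bonds form, a carbon-hydrogen bond breaks, a hydrogen-nitrogen bond breaks, a carbon-nitrogen single bond becomes a double bond and a carbon-carbon double bond becomes a single bond. Of a structure only the changing bonds, and which of them have an atom in common, decide on membership; 10 non-hydrogen atoms is the largest member's size. The alkene `[CH2:3]=[C:6](C)C` is isobutene: its double bond C6-C3 joins the carbon bearing those two methyl groups to C3, a methylene end with two hydrogens. The amine `C=C[NH:8][CH3:2]` is an enamine: N8 carries one hydrogen, H8, along with the vinyl group and a methyl group, whose carbon is C2 and which holds H2. Two hydrogens pass from the amine to the alkene. H2 goes from C2 to C3: H2-C2 breaks and C3-H2 forms. In the same step H8 goes from N8 to C6: H8-N8 breaks and C6-H8 forms. C6-C3 drops to a single bond and C2-N8 rises to a double bond. At the saddle point C2, H2, C3, C6, H8 and N8 make up a ring of six atoms. The products are the imine `C=C[N:8]=[CH2:2]` and isobutane, `C[CH:6](C)[CH3:3]`. N8 now bears no hydrogen, C2 is a methylene end, C3 is a methyl carbon, and C6 bears a hydrogen beside its two methyl groups. Geometries from B3LYP-D3(BJ)/def2-SVP; on them electronic energies in the gas phase, barriers from the separated molecules. At B3LYP-D3(BJ)/def2-SVP this step's barrier is 40.9 kcal/mol, at ωB97M-V/def2-TZVP 51.4 kcal/mol: a move by +10.5 kcal/mol. Among the 62 steps of its class computed alike the median move is +10.6 kcal/mol; between +9.3 kcal/mol and +12.2 kcal/mol lie eight of ten: this step lies inside that span. What to allow for on a next step of this class computed alike: 1.6 kcal/mol around the barrier at B3LYP-D3(BJ)/def2-SVP with the class's median added, as in eight of ten or more of these steps. Left as it stands, this step's 40.9 kcal/mol at B3LYP-D3(BJ)/def2-SVP lies 10.5 kcal/mol from its barrier at ωB97M-V/def2-TZVP; once the median is added the distance is 0.1 kcal/mol (the sum: 51.5 kcal/mol): within the allowance. This step is itself among the 62 steps counted.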